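Start at the reactant end of the path, where both molecules are still as drawn and no bond has begun to change: `[CH:9]#[N+:5][NH-:3].O=C(C(F)(F)F)[CH:2]=[CH2:6]>>O=C(C(F)(F)F)[C@H:2]1[CH:9]=[N:5][NH:3][CH2:6]1`. The step drawn here, read from left to right, is a 1,3-dipolar cycloaddition of a nitrile imine to an alkene.

On the left stand two small molecules. `[CH:9]#[N+:5][NH-:3]` is a chain of three heavy atoms: C9, N5 and N3. C9 is a terminal carbon with one hydrogen, tied to N5 by a triple bond. N5 carries the formal positive charge and a single bond to N3. N3 carries the formal negative charge and one hydrogen. Neither end of this chain bears any group other than its hydrogen.

`O=C(C(F)(F)F)[CH:2]=[CH2:6]` is a vinyl ketone, with its double bond between C2 and C6. C6 is a methylene end with two hydrogens. C2 has one hydrogen and the carbonyl carbon of the ketone, and that carbonyl carbon bears the trifluoromethyl group on its other side. Of the four atoms that take part in new bonds, C2 alone bears a group other than hydrogen.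

Now the bookkeeping, the way a chemist does it with a pencil. Two bonds form: C9-C2 joins the terminal carbon of the chain to the carbon bearing the ketone, and N3-C6 joins the nitrogen with the hydrogen to the methylene end. Nothing breaks as drawn. C9-N5 drops to a double bond. C2-C6 drops to a single bond. Between N5 and N3 the drawing shows a single line on both sides of the arrow. The formal charges are gone from the right-hand side.

The product `O=C(C(F)(F)F)[C@H:2]1[CH:9]=[N:5][NH:3][CH2:6]1` is a ring of five atoms, reading C2, C9, N5, N3, C6 and back to C2. C9 keeps its hydrogen, N3 keeps its hydrogen, and C6 keeps its two hydrogens as a ring methylene. C2 keeps its hydrogen and the ketone, which now hangs off the ring. C2 has four different neighbours in the product and is drawn with one configuration. The trifluoromethyl ketone itself has the same connections on both sides of the arrow.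

At the saddle point the reacting atoms form a ring of five atoms, and the ketone's carbonyl group there is s-cis to the reacting C2-C6 double bond.

Energies are electronic, at B3LYP-D3(BJ)/def2-SVP in the gas phase, counted from the complex of the two partners; how far a bond has come means the share made of its change in Wiberg bond order between the path's two ends. 5.1 kcal/mol is the barrier, -52.8 kcal/mol the reaction energy. At the saddle point C9-C2 measures 2.47 Å (bond order 0.19) and N3-C6 measures 2.20 Å (bond order 0.31). The 273 steps of its class, computed alike, have a median of 23% for how far the two forming bonds have come at the saddle point, and eight of ten lie between 19% and 26%; here it is 25% on the mean: this step lies at the upper edge of that span, within a point of its end. Up to a reaction energy of -56.0 kcal/mol, their median, these steps make up the more downhill half, with saddle points at a median of 22%; the other half at 25%: in this class the bonds have come less far at the saddle points of the more downhill steps; this step is of the less downhill half. Beside two other classes computed alike, from the most downhill on, each with its median reaction energy and the median of how far the bonds have come at its saddle points: this step's class, 273 steps: -56.0 kcal/mol, 23%; a 1,3-dipolar cycloaddition of an azimine to an alkene, 45 steps: -26.9 kcal/mol, 39%; an electrocyclic ring opening of a cyclobutene, 210 steps: -9.5 kcal/mol, 45%. On a next step of this step's class allow for 4 points to either side of the class's median: eight of ten or more of its steps lie within that; less far the more downhill that next step is.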